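`N#Cc1cc[c:8]([S@+:6]([CH2-:9])[CH2:7][CH3:2])cc1`

The sulfur S6 of `N#Cc1cc[c:8]([S@+:6]([CH2-:9])[CH2:7][CH3:2])cc1` carries a formal positive charge and three groups. One is a para-cyanophenyl ring, bound through C8. One is the methylene carbon C9, which carries a formal negative charge. The third is an ethyl chain, bound through C7, and its end carbon C2 bears H2.

What does the step do to these groups? The reaction as drawn is `N#Cc1cc[c:8]([S@+:6]([CH2-:9])[CH2:7][CH3:2])cc1>>N#Cc1cc[c:8]([S:6][CH3:9])cc1.[CH2:7]=[CH2:2]`. H2 leaves C2 for C9, so the H2-C9 bond forms and the H2-C2 bond breaks. The C7-S6 bond breaks as well, and C2-C7 rises to a double bond. C9 ends as a methyl group on sulfur, while C7 and C2 leave as ethylene. The step drawn here, read from left to right, is an alpha',beta elimination of a free sulfonium ylide over five centres, the ylide carbon taking the beta hydrogen, giving an alkene and a sulfide.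

What should the structures promise? The forecaster reasoned that C9 should be a strongly basic site within reach of H2. The forecaster expected a barrier beneath those of the oxide analogues because the carbanion would be a far stronger base. The forecaster judged that a reactant with separated charges should run strongly downhill to two neutral closed-shell molecules. One of these would be the very stable ethylene.

How high is the saddle point? The setting, unless another is named: electronic energy, ωB97M-V/def2-TZVP//B3LYP-D3(BJ)/def2-SVP, the gas phase, with a barrier measured from the reactant at its lowest located minimum. The saddle point stands at a barrier of 20.7 kcal/mol at ωB97M-V/def2-TZVP//B3LYP-D3(BJ)/def2-SVP in the gas phase, in electronic energy, above the reactant at its lowest located minimum. The blind forecast of 19.0 kcal/mol for the barrier in electronic energy above the reactant at its lowest located minimum at ωB97M-V/def2-TZVP//B3LYP-D3(BJ)/def2-SVP in the gas phase turned out 1.7 kcal/mol too low, which counts as a hit.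

What becomes of that figure in other kinds of energy? Next comes a barrier of 18.4 kcal/mol at ωB97M-V/def2-TZVP//B3LYP-D3(BJ)/def2-SVP in the gas phase, in electronic energy with zero-point energy, above the reactant at its lowest located minimum. The step then shows a barrier of 18.0 kcal/mol at ωB97M-V/def2-TZVP//B3LYP-D3(BJ)/def2-SVP in the gas phase, in enthalpy, above the reactant at its lowest located minimum. The free energy of activation is the free-energy difference between the transition state and the reactant, the quantity that enters the rate constant. The harmonic treatment brings a barrier of 18.5 kcal/mol at ωB97M-V/def2-TZVP//B3LYP-D3(BJ)/def2-SVP in the gas phase, in free energy (harmonic, 1 atm), above the reactant at its lowest located minimum. The treatment of the low modes brings a barrier of 18.7 kcal/mol at ωB97M-V/def2-TZVP//B3LYP-D3(BJ)/def2-SVP in the gas phase, in free energy (low modes after Grimme, 1 atm), above the reactant at its lowest located minimum. The change of standard state brings a barrier of 18.5 kcal/mol at ωB97M-V/def2-TZVP//B3LYP-D3(BJ)/def2-SVP in the gas phase, in free energy (harmonic, 1 M), above the reactant at its lowest located minimum, and beside it a barrier of 18.7 kcal/mol at ωB97M-V/def2-TZVP//B3LYP-D3(BJ)/def2-SVP in the gas phase, in free energy (low modes after Grimme, 1 M), above the reactant at its lowest located minimum.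

From where is the climb counted? A second zero lies on the path itself, and from there the calculation reports a barrier of 20.6 kcal/mol at ωB97M-V/def2-TZVP//B3LYP-D3(BJ)/def2-SVP in the gas phase, in electronic energy, above the minimum at the reactant end of the path.

Where does the step lead? The step has a -30.9 kcal/mol reaction energy at ωB97M-V/def2-TZVP//B3LYP-D3(BJ)/def2-SVP in the gas phase, in electronic energy, between the minima at the two ends of the path. The path shows a -35.5 kcal/mol reaction energy at B3LYP-D3(BJ)/def2-SVP in the gas phase, in electronic energy, between the minima at the two ends of the path. The products show a -27.6 kcal/mol reaction energy at ωB97M-V/def2-TZVP//B3LYP-D3(BJ)/def2-SVP in the gas phase, in electronic energy, between the separate, relaxed molecules of the two sides. The blind forecast of -42.0 kcal/mol for the reaction energy in electronic energy between the separate, relaxed molecules of the two sides at ωB97M-V/def2-TZVP//B3LYP-D3(BJ)/def2-SVP in the gas phase turned out 14.4 kcal/mol too low.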